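A naphthalene joins a pyrimidinone ring by a single bond, running from the naphthalene carbon beside the ring fusion to the carbon between the two ring nitrogens: `c1ccc2cc[cH:9][c:1]([c:7]2[cH:6]1)-[c:4]1[n:8]c(c(c(=O)[n:5]1[CH2:2]C(O)=O)C#N)-c1ccccc1`, compound P. The pyrimidinone also carries a nitrile, a phenyl and a carbonyl oxygen, and a carboxylic acid hangs from one ring nitrogen through a carbon. A benzene joins a pyrazole by a single bond, running from a benzene carbon to a pyrazole nitrogen: `[CH2:10]([c:15]1ccc[cH:11][c:12]1-[n:16]1[c:13]2[NH:17]C(=O)[C@H](C)S[C@@H](c2c([n:14]1)C)c1ccc(cc1)Oc1ccccc1)CC`, compound Q. The pyrazole carries a methyl and shares a bond with a lactam ring that holds a sulfur and a phenoxyphenyl group.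

In each the step is the passage of two linked aromatic rings through one plane. I compare the two axes first. Each has a bare ring nitrogen on one flank and a fused ring on another. Here is the difference: C1-C4 joins carbon to carbon, while N16-C12 joins nitrogen to carbon. Behind both geometries and energies stands a neural network potential named OrbMol v2. Each ring has two edges, and each edge must pass an edge of its partner.

I start with the first drawing and look at its flanks. Of the four atoms beside the axis of compound P, C9 bears a hydrogen, C7 belongs to a fused ring, N8 is bare and N5 bears a methylene carbon. I turn the naphthalene until it lies in the plane of the pyrimidinone. Going through the plane brings C7 of compound P past N8 and C9 past N5. I look for the atoms that lead each edge. H6 sits on the naphthalene carbon beside C7, aimed at the passing ring. At the saddle point, where C7 of compound P meets N8, H6···N8 is down to 2.07 Å. H9 sits on C9, and H2 sits on the methylene carbon. At the transition state, where C9 of compound P meets N5, H9···H2 is down to 1.79 Å. Now I read the angles of the turn. At the transition state the twist about C1-C4 of compound P comes to 2°; it is about 85° in the form it leaves and about 70° in the form it reaches. The torsion angle C7-C1-C4-N5 of compound P is -179° at the transition state. Next I check the frame around the axis. At the transition state C1-C4 of compound P comes to 1.51 Å; it is 1.49 Å in the form it leaves and 1.49 Å in the form it reaches. At the transition state the angle C1-C4-N8 of compound P comes to 115°; it is 119° in the form it leaves and 118° in the form it reaches. I am ready for the energy.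

Numbers mean gas-phase electronic energy, counted from the first minimum. I write down a barrier of 17.4 kcal/mol for compound P. One starting conformer of each molecule was followed. The end minus the start of compound P comes to 0.9 kcal/mol, and the two count as level.

Now I go to the second drawing. Next to the axis of compound Q, N14 is bare, C13 belongs to a fused ring, C11 bears a hydrogen and C15 bears a methylene carbon. I turn the benzene into the plane of the pyrazole. Going through the plane brings C13 of compound Q past C11 and N14 past C15. H17 sits on the lactam nitrogen bonded to C13, and H11 sits on C11. At the saddle point, where C13 of compound Q meets C11, H17···H11 is down to 2.06 Å. That methylene carbon on C15 starts a propyl chain, and H10 sits on it. On the edge where N14 of compound Q faces C15, the closest contact at the saddle point is N14···H10 at 2.29 Å. I read the turn again. The twist of one ring against the other of compound Q moves from about 60° through 3° in the transition structure to about 60°. The torsion C13-N16-C12-C15 of compound Q is 177° at the saddle. The angle C13-N16-C12 of compound Q is 127° in the form it leaves, 131° at the saddle point and 127° in the form it reaches. At the transition state N16-C12 of compound Q comes to 1.44 Å; it is 1.43 Å in the form it leaves and 1.42 Å in the form it reaches. For the energy I write down a saddle point 8.6 kcal/mol above the start for compound Q. End minus start of compound Q is 0.4 kcal/mol, too little to call one the lower.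

The potential stands in for ωB97M-V with def2-TZVPD. I keep in mind what I have followed. A single transition state was located per molecule, and more may exist. I set the two barriers side by side. Compound P has the higher barrier, 8.8 kcal/mol above that of compound Q. The axes stand on different ring pairs, naphthalene with pyrimidinone and benzene with pyrazole. The molecules differ in more than the groups next to the axis.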